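`CS[C:4](=[S:3])[O:1][C@@H:8](CC#N)[CH3:2]>>CS[C:4]([SH:3])=[O:1].N#CC[CH:8]=[CH2:2]`

`CS[C:4](=[S:3])[O:1][C@@H:8](C(C)(C)C)[CH3:2]>>CS[C:4]([SH:3])=[O:1].CC(C)(C)[CH:8]=[CH2:2]`

The two reactions shown share their class: either one, taken from left to right as drawn, is a Chugaev elimination.

One group changes between the two structures: the group bonded to C8 is a cyanomethyl group in the cyanomethyl member and a tert-butyl group in the tert-butyl member. On the left-hand side of each reaction stands a single molecule. Its C4 carries a methylthio group, a double bond to S3 and a single bond to O1. O1 is bonded to C8, and C8 also holds C2, a methyl carbon with H2 among its hydrogens. On the right-hand side stand two molecules. One is the same in both reactions: C4 with its methylthio group, O1 and S3, with the former H2 now on S3. The other is an alkene built on C2 and C8, and it differs between the members. The new bond is H2-S3, which forms. H2-C2 breaks and C8-O1 breaks. C2-C8 rises to a double bond, O1-C4 rises to a double bond, and C4-S3 drops to a single bond. The changed group sits directly on C8, an atom whose bonds change, on both sides: on the left on the carbon that holds O1, on the right on an alkene carbon. In the tert-butyl member a quaternary carbon is bonded to C8; in the cyanomethyl member a methylene is bonded there, with the cyano group on that methylene.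

For both members the reaction energy is taken between the separate, relaxed molecules of the two sides, right-hand side less left-hand side; only the kind of energy changes; level and medium stay B3LYP-D3(BJ)/def2-SVP and the gas phase; lower means more negative or less positive, and a lower member is named only where the two differ by more than 1.0 kcal/mol; the four numbers rest on the structures optimised at B3LYP-D3(BJ)/def2-SVP, on which the harmonic frequencies are computed at the same level; free energy is meant at 298.15 K, with each molecule as an ideal gas at 1 atm; two product molecules have more free motion than the one reactant had, and only the free energy counts that gain of entropy.

For the reaction energy in electronic energy the calculation returns 18.7 kcal/mol for the cyanomethyl member and 14.6 kcal/mol for the tert-butyl member; the tert-butyl member's reaction energy is the lower of the two, by 4.1 kcal/mol.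

In free energy the reaction energy of the cyanomethyl member is 0.8 kcal/mol and that of the tert-butyl member -3.1 kcal/mol, so that the tert-butyl member lies 3.9 kcal/mol lower.

The difference, the tert-butyl member's reaction energy less the cyanomethyl member's, is itself a reaction energy: that of a formal exchange, the tert-butyl member's reaction run forwards and the cyanomethyl member's run backwards.

The shifts from electronic energy to free energy are -17.9 kcal/mol (the cyanomethyl member) and -17.7 kcal/mol (the tert-butyl member): the difference goes from -4.1 kcal/mol to -3.9 kcal/mol, a change of 0.2 kcal/mol.

Within the class (124 counted pairs from 141 reactions), the median shift of a reaction energy is 18.4 kcal/mol in size, the median change of a difference 0.6 kcal/mol; eight in ten differences change by 1.0 kcal/mol or less; a lower member is named in electronic energy in 96 pairs; in free energy that member stays lower in 85, gives way in none, and the call is too close in 11; the pairs counted for the class include this pair.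

Looking ahead to the next pair of this class, estimate the difference in free energy by the one in electronic energy; eight times out of ten the two lie within 1.0 kcal/mol; the ranking is kept in 85 of 96 ranked pairs; one reaction energy alone shifts by 18.4 kcal/mol in the median, at least double the 0.6 kcal/mol of a difference; agreement between the two settings is counted; the accuracy of the harmonic treatment is a separate matter.

In this pair the difference changes by 0.2 kcal/mol, within the rule's 1.0 kcal/mol; in electronic energy as in free energy, the lower reaction energy belongs to the tert-butyl member.

How often such an estimate holds was counted on some computed cases of the class; for further cases it may hold less often.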